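`C[C:3]([CH:6]=[CH2:5])=[CH2:1].C[C:7](c1ccccc1)=[S:8]`

The ring of reacting atoms at the saddle point has six members, C1, C3, C6, C5, S8 and C7, which come from the two molecules of `C[C:3]([CH:6]=[CH2:5])=[CH2:1].C[C:7](c1ccccc1)=[S:8]>>C[C:3]1=[CH:6][CH2:5][S:8][C@@:7](C)(c2ccccc2)[CH2:1]1`. The step drawn here, read from left to right, is a hetero-Diels-Alder reaction of a diene with a thiocarbonyl compound. The diene `[CH2:5]=[CH:6][C:3](=[CH2:1])C` is isoprene: C1 and C5 are its two methylene ends, C3 is the inner carbon that bears the methyl group, and C6 is the inner carbon that bears a hydrogen. The thioketone `C[C:7](=[S:8])c1ccccc1` is thioacetophenone, whose C7 carries a methyl group and a phenyl group and is double-bonded to the sulfur atom S8. Two bonds form: C1-C7 joins one methylene end of the diene to the thiocarbonyl carbon, and C5-S8 joins the other methylene end to sulfur. C1-C3, C6-C5 and C7-S8 each drop to a single bond, and C3-C6 rises to a double bond. The saddle point has the exo shape, with phenyl as the reference group. The product `C[C:3]1=[CH:6][CH2:5][S:8][C@@:7](C)(c2ccccc2)[CH2:1]1` is a six-membered sulfur ring in which C7 is a stereocentre bearing the methyl group, the phenyl group, S8 and C1. One level throughout, B3LYP-D3(BJ)/def2-SVP, gas phase, geometries and harmonic frequencies included; in this class two molecules meet at the saddle point; each barrier is taken from the separated molecules. No vibration is ever at rest; what all of them keep at absolute zero is the zero-point energy, and its change enters the barrier. This step's barrier goes from 7.6 kcal/mol in electronic energy to 8.6 kcal/mol with zero-point energy: by +1.0 kcal/mol. The class is counted over 148 steps: their median correction is +1.4 kcal/mol, and four in five of them fall between +0.9 kcal/mol and +1.8 kcal/mol; the step told here lies inside that range. With only the electronic barrier of a further step in hand: add 1.4 kcal/mol, keep 0.5 kcal/mol as margin; at least four of five counted steps lay inside. The rule's answer for this step is 9.0 kcal/mol, the calculated barrier 8.6 kcal/mol; they part by 0.4 kcal/mol: inside the margin.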